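On the left of `Cc1cccc([C:3]#[N+:7][S-:4])c1.[CH2:6]=[CH2:9]>>Cc1cccc([C:3]2=[N:7][S:4][CH2:9][CH2:6]2)c1`, C3 carries a benzene ring, and that ring has a methyl group at the position meta to C3. The step drawn here, read from left to right, is a 1,3-dipolar cycloaddition of a nitrile sulfide to an alkene.

The chain of the nitrile sulfide runs C3, N7, S4. The benzene ring is the one group on this chain: C3 is bonded to the ring on one side and to N7 on the other, and it bears no hydrogen. C3 and N7 are joined by a triple bond. N7 carries the formal positive charge and is singly bonded to S4, which carries the formal negative charge and stands at the end of the chain with nothing else on it. The other molecule is ethylene, with C6 and C9 joined by a double bond. Each of these carbons is a methylene end with two hydrogens and no other group, and the two ends are the same as drawn; the labels alone tell them apart.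

Two bonds form in this step, one at each end of the chain. At the carbon end, the C3-C6 bond forms, and at the sulfur end, the S4-C9 bond forms. The C3-N7 triple bond of the left side is a double bond on the right, and C6-C9 drops to a single bond. No bond breaks in the drawing. What is new on the right is a five-membered ring of one sulfur, one nitrogen and three carbons, with a carbon-nitrogen double bond in it and no formal charges. The benzene ring stays on C3.

Gas phase, electronic energies, barriers from the separated molecules; the geometries come from B3LYP-D3(BJ)/def2-SVP. -6.7 kcal/mol: by so much this step's barrier moves from B3LYP/def2-SVP, 10.7 kcal/mol, to B3LYP-D3(BJ)/def2-SVP, 4.0 kcal/mol. Eight of ten of the 462 steps of its class computed alike show a move between -11.5 kcal/mol and -7.5 kcal/mol, with a median of -9.6 kcal/mol: this step lies over the upper end of that span. In eight of ten or more of these steps the class's median, added to the barrier at B3LYP/def2-SVP, gave the barrier at B3LYP-D3(BJ)/def2-SVP to within 2.1 kcal/mol: on a next step of the class computed alike allow for that much. On this step itself 10.7 kcal/mol with the median added gives 1.1 kcal/mol, 2.9 kcal/mol from the 4.0 kcal/mol at B3LYP-D3(BJ)/def2-SVP: outside that allowance; with nothing added the two barriers lie 6.7 kcal/mol apart; this step is one of the 462 steps counted.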